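Start with what the drawing itself fixes: `[N-:5]=[N+:9]=[O:6].COC(=O)c1ccc([C:2]#[CH:7])cc1>>COC(=O)c1ccc(-[c:2]2[n:5][n:9][o:6][cH:7]2)cc1`. C2 bears the aryl ring with its ester group in the para position, and C7 bears a hydrogen. In `[N-:5]=[N+:9]=[O:6]` the chain runs from N5 through N9 to O6; N5 carries the formal negative charge and N9 the positive one. The bonds that must form are O6-C7 and N5-C2. The product carries a ring of five atoms.

As drawn, from left to right, this step is a 1,3-dipolar cycloaddition of nitrous oxide to an alkyne.

What should such a step cost, judged from the structures alone? The forecaster reasoned that this dipole would be a very poor one. It thought the linear molecule would resist bending toward the ring. The forecaster judged the alkyne a reluctant partner too. It mistakenly expected the remote ester group to give a small electronic push at C2, whereas a para ester withdraws electrons. The forecaster concluded that distorting both partners would remain the main cost. The forecaster expected a negative reaction energy because it thought the dipole a high-energy molecule. It also reasoned that two new sigma bonds would replace two pi bonds. It argued that the weak nitrogen-oxygen bond of the ring would temper that gain. It expected little stabilisation of the ring as well.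

Before any number, a convention is needed: the level is ωB97M-V/def2-TZVP//B3LYP-D3(BJ)/def2-SVP in the gas phase, the energies are given in electronic energy and a barrier is counted from the separated molecules, unless something else is named. The calculation gives a 29.8 kcal/mol barrier at ωB97M-V/def2-TZVP//B3LYP-D3(BJ)/def2-SVP in the gas phase, in electronic energy, above the separated molecules. The blind forecast of 28.0 kcal/mol for the barrier in electronic energy above the separated molecules at ωB97M-V/def2-TZVP//B3LYP-D3(BJ)/def2-SVP in the gas phase was 1.8 kcal/mol too low, which counts as a hit.

Is that the right starting point, though? A second zero yields a 32.3 kcal/mol barrier at ωB97M-V/def2-TZVP//B3LYP-D3(BJ)/def2-SVP in the gas phase, in electronic energy, above the complex of the two partners. How far apart do the two starting points lie at the level of the geometries? Counted from the complex of the two partners the barrier in electronic energy at B3LYP-D3(BJ)/def2-SVP in the gas phase is 3.9 kcal/mol higher than counted from the separated molecules. The depth of the complex is no sharp number here: in a double-zeta basis close partners borrow each other's basis functions, and that lowers both the complex and the transition state by a few kcal/mol against the separated molecules.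

Does the height also depend on the method, with the structures left untouched? Keeping the structures of the saddle point and of the minima on both sides as B3LYP-D3(BJ)/def2-SVP gave them, the barrier in electronic energy above the separated molecules in the gas phase is 24.7 kcal/mol at B3LYP-D3(BJ)/def2-SVP, 27.1 kcal/mol at B3LYP/6-31G(d), 22.7 kcal/mol at B3LYP-D3(BJ)/6-31G(d), 25.1 kcal/mol at PBE0-D3(BJ)/def2-SVP and 29.8 kcal/mol at ωB97M-V/def2-TZVP. Now each change of level on its own, starting from the level that supplied the geometries. From B3LYP-D3(BJ)/def2-SVP to B3LYP/6-31G(d)//B3LYP-D3(BJ)/def2-SVP the barrier, counted from the separated molecules, rises by 2.4 kcal/mol; both barriers are in electronic energy in the gas phase. Against the same reference, from B3LYP-D3(BJ)/def2-SVP to B3LYP-D3(BJ)/6-31G(d)//B3LYP-D3(BJ)/def2-SVP the barrier, counted from the separated molecules, falls by 2.0 kcal/mol; both barriers are in electronic energy in the gas phase. And for the other functional, from B3LYP-D3(BJ)/def2-SVP to PBE0-D3(BJ)/def2-SVP//B3LYP-D3(BJ)/def2-SVP the barrier, counted from the separated molecules, moves by 0.4 kcal/mol: the two values count as about the same; both barriers are in electronic energy in the gas phase.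

Does a surrounding continuum disturb the count? The barrier, counted from the separated molecules, rises by 1.9 kcal/mol on the way from the gas phase into a conductor-like polarizable continuum model of acetonitrile, at B3LYP-D3(BJ)/def2-SVP, in electronic energy. The barrier, counted from the separated molecules, moves by 0.7 kcal/mol on the way from the gas phase into the SMD (solvation model based on density) continuum model of acetonitrile, at B3LYP-D3(BJ)/def2-SVP, in electronic energy: the two values count as about the same. The second medium needs the same two checks. The barrier, counted from the separated molecules, rises by 1.1 kcal/mol on the way from the gas phase into a conductor-like polarizable continuum model of toluene, at B3LYP-D3(BJ)/def2-SVP, in electronic energy. The barrier, counted from the separated molecules, moves by 0.1 kcal/mol on the way from the gas phase into the SMD (solvation model based on density) continuum model of toluene, at B3LYP-D3(BJ)/def2-SVP, in electronic energy: the two values count as about the same.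

Where does the step lead, then? The step has a -45.0 kcal/mol reaction energy at ωB97M-V/def2-TZVP//B3LYP-D3(BJ)/def2-SVP in the gas phase, in electronic energy, between the separate, relaxed molecules of the two sides. The blind forecast of -22.0 kcal/mol for the reaction energy in electronic energy between the separate, relaxed molecules of the two sides at ωB97M-V/def2-TZVP//B3LYP-D3(BJ)/def2-SVP in the gas phase was 23.0 kcal/mol too high. The path has a -42.6 kcal/mol reaction energy at ωB97M-V/def2-TZVP//B3LYP-D3(BJ)/def2-SVP in the gas phase, in electronic energy, between the minima at the two ends of the path. The same ends show a -40.7 kcal/mol reaction energy at B3LYP-D3(BJ)/def2-SVP in the gas phase, in electronic energy, between the minima at the two ends of the path.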